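Let us look at what is drawn before we look at any energy. The first molecule, `CN(C)C(=O)[CH:7]=[N+:3]=[N-:5]`, carries a dimethylamide group on C7, and C7 is tied through N3 to the terminal nitrogen N5; as drawn, N3 bears the positive formal charge and N5 the negative one. The second molecule, `NC(=O)[CH:6]=[CH2:9]`, has a primary amide group on C6, while C9 is a plain methylene end. So each partner has one carbonyl group right next to a reacting carbon.

What has to happen to reach `CN(C)C(=O)[C@@H:7]1[N:3]=[N:5][C@@H:6](C(N)=O)[CH2:9]1`? Two bonds form: C7-C9 is a new bond, and N5-C6 is a new bond. The bond C7-N3 drops to a single bond, and C9-C6 drops to a single bond. Which end meets which? The carbon that carries the dimethylamide group is joined to the methylene end, and the terminal nitrogen is joined to the carbon that carries the primary amide group. In the product you count a ring of five members, with the two amide groups on the two carbons that flank the nitrogen pair.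

And the saddle point? There the reacting atoms form a ring of five atoms: C7, N3, N5, C6 and C9. That saddle point, and the minima on both sides of it, were optimised at B3LYP-D3(BJ)/def2-SVP in the gas phase. Every other level you are about to meet is a single point on those same structures.

Now you have three questions. How high is the barrier at the geometry's own level? What does each of the other three levels give for it? And how many kilocalories lie between one name and another for this one saddle point?

A convention comes before any number: barriers are counted from the separated molecules; unless something else is named they are given in electronic energy, in the gas phase, at B3LYP-D3(BJ)/def2-SVP. For the climb itself, with the saddle point and the minima on both sides kept as optimised at B3LYP-D3(BJ)/def2-SVP, the barrier in electronic energy above the separated molecules in the gas phase comes to 8.3 kcal/mol at B3LYP-D3(BJ)/def2-SVP, 11.3 kcal/mol at M06-2X/6-311+G(d,p), 13.4 kcal/mol at M06-2X/def2-TZVP and 9.0 kcal/mol at PBE0-D3(BJ)/def2-TZVP.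

What about the other side of the step? At the geometry's own level the ring closure has a -33.3 kcal/mol reaction energy in electronic energy between the separate, relaxed molecules of the two sides at B3LYP-D3(BJ)/def2-SVP in the gas phase. Next in the row you find a -36.3 kcal/mol reaction energy in electronic energy between the separate, relaxed molecules of the two sides at M06-2X/6-311+G(d,p)//B3LYP-D3(BJ)/def2-SVP in the gas phase. Then comes a -33.2 kcal/mol reaction energy in electronic energy between the separate, relaxed molecules of the two sides at M06-2X/def2-TZVP//B3LYP-D3(BJ)/def2-SVP in the gas phase. The last of the four levels gives a -37.4 kcal/mol reaction energy in electronic energy between the separate, relaxed molecules of the two sides at PBE0-D3(BJ)/def2-TZVP//B3LYP-D3(BJ)/def2-SVP in the gas phase.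

Now back to the barrier and its shifts, in the same order of levels. Set against B3LYP-D3(BJ)/def2-SVP, M06-2X/6-311+G(d,p)//B3LYP-D3(BJ)/def2-SVP raises the barrier, counted from the separated molecules, by 2.9 kcal/mol, both in electronic energy in the gas phase. Set against B3LYP-D3(BJ)/def2-SVP, M06-2X/def2-TZVP//B3LYP-D3(BJ)/def2-SVP raises the barrier, counted from the separated molecules, by 5.1 kcal/mol, both in electronic energy in the gas phase. And for the last name in the row, set against B3LYP-D3(BJ)/def2-SVP, PBE0-D3(BJ)/def2-TZVP//B3LYP-D3(BJ)/def2-SVP moves the barrier, counted from the separated molecules, by 0.7 kcal/mol, which counts as about the same, both in electronic energy in the gas phase.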